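`C/[CH:6]=[CH:2]\[CH:5]=[CH2:7].C/[CH:8]=[CH:1]/C=O>>C[C@@H:6]1[CH:2]=[CH:5][CH2:7][C@@H:1](C=O)[C@@H:8]1C`

`C/[CH:6]=[CH:2]\[CH:5]=[CH2:7].C/[CH:8]=[CH:1]/[N+](=O)[O-]>>C[C@@H:6]1[CH:2]=[CH:5][CH2:7][C@@H:1]([N+](=O)[O-])[C@@H:8]1C`

The two reactions drawn here belong to one class: read from left to right, each is a Diels-Alder reaction.

What stays the same in the formyl member and the nitro member: the diene, and the frame of its partner. The diene is a chain C6, C2, C5, C7, with double bonds at C2-C6 and C7-C5, a single bond at C5-C2, and a methyl group on C6. The partner, the dienophile, has a double bond at C1-C8 and a methyl group on C8.

Same bond changes in both, so I'll write them once. Two bonds form: C7-C1 and C6-C8. C1-C8 drops to a single bond, C2-C6 drops to a single bond, C7-C5 drops to a single bond, and C5-C2 rises to a double bond. Every pair of atoms bonded at the start stays bonded.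

The one changed group sits on C1, a reacting atom that gains the new bond C7-C1. The formyl member carries a formyl group there, attached through its carbon. The nitro member carries a nitro group, attached through its nitrogen, with a formal plus charge on that nitrogen and a formal minus charge on one oxygen.

Each product is a cyclohexene: a six-membered ring of C6, C2, C5, C7, C1 and C8, with its double bond at C5-C2, methyl groups on C6 and C8, and the formyl or nitro group on C1.

One set of geometries, from B3LYP-D3(BJ)/def2-SVP, serves both levels; a barrier means, for both members, the height above the separated molecules; which barrier is the lower is said only for gaps over 1.0 kcal/mol; the kind of energy and the medium stay the same throughout: electronic energy, in the gas phase.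

The formyl member comes to a barrier of 24.2 kcal/mol at M06-2X/def2-TZVP, the nitro member to one of 22.7 kcal/mol, a gap of 1.5 kcal/mol with the nitro member as the lower.

At ωB97M-V/def2-TZVP the barrier is 25.3 kcal/mol for the formyl member and 24.1 kcal/mol for the nitro member; between the two lies a gap of 1.2 kcal/mol, the nitro member being the lower.

With the change of level the formyl member's barrier moves by +1.1 kcal/mol and the nitro member's by +1.4 kcal/mol: the gap (the nitro member's barrier less the formyl member's) goes from -1.5 kcal/mol to -1.2 kcal/mol and so moves by 0.3 kcal/mol.

Across 3,577 counted pairs of 3,821 reactions in this class, a barrier's move has a median size of 0.8 kcal/mol, a gap's move one of 0.2 kcal/mol, and eight of ten gaps move by no more than 0.3 kcal/mol; among the 1,957 pairs with a called gap at M06-2X/def2-TZVP the order is the same at ωB97M-V/def2-TZVP for 1,832, the other way round for none and too close to call for 125; this pair is one of those counted.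

Where a further pair of the class comes in, the gap at M06-2X/def2-TZVP carries over to ωB97M-V/def2-TZVP as it is, within 0.3 kcal/mol in eight cases of ten; a barrier by itself moves by 0.8 kcal/mol in the median, at least twice as far as a gap (0.2 kcal/mol); none of these numbers says how accurate either level is.

This pair's own move of the gap, 0.3 kcal/mol, lies within the 0.3 kcal/mol that covers eight cases of ten; and the order stands: the lower barrier is the nitro member's at M06-2X/def2-TZVP and at ωB97M-V/def2-TZVP.

How often such an estimate holds was counted on some computed cases of the class; for further cases it may hold less often.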